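Let us start with what the board shows. We have two dienes, `[CH2:1]=[CH:3]/[CH:2]=[CH:6]/SC` and `[CH2:1]=[CH:3]/[CH:2]=[CH:6]/C`, and one dienophile, `[CH2:8]=[C:4]1CC(=O)OC1=O`. Along the diene chain we read C1, C3, C2, C6: C1 is the bare methylene end and C6 is the other end. C6 carries the methylthio group in one member and the methyl group in the other. On the dienophile, C8 is the methylene end of the double bond and C4 is the ring carbon at its other end, beside a carbonyl group. Two bonds form, C1-C8 and C6-C4. The varied group sits directly on an atom that gains a bond.

What should that group do? The forecaster reasoned that the carbonyl conjugation should leave the dienophile electron-poor and that the diene would supply the higher filled orbital. It reasoned that a methyl group would donate weakly into the diene, while a sulfur lone pair would donate strongly. The forecaster expected that lone pair to raise the filled orbital and to concentrate it on C1, matching a large empty-orbital coefficient on C8. The forecaster judged that the size of the methylthio group would offset only part of this electronic gain. The forecaster concluded that the methylthio member would have the lower barrier, and it guessed a size for the gap.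

For the energies, energies are given in electronic energy at ωB97M-V/def2-TZVP//B3LYP-D3(BJ)/def2-SVP in the gas phase, unless something else is named, and a barrier is counted from the separated molecules. On the direction, the blind forecast that the methylthio member would have the lower barrier holds: the barrier in electronic energy above the separated molecules at ωB97M-V/def2-TZVP//B3LYP-D3(BJ)/def2-SVP in the gas phase for the methylthio member, 10.6 kcal/mol, is lower than that for the methyl member, 15.0 kcal/mol. The blind forecast of 3.0 kcal/mol for the gap by which the methylthio member would lie below the other, both barriers taken in electronic energy above the separated molecules at ωB97M-V/def2-TZVP//B3LYP-D3(BJ)/def2-SVP in the gas phase, came out 1.4 kcal/mol too small, which counts as a hit. Read from the methyl member to the methylthio member, the barrier in electronic energy above the separated molecules at ωB97M-V/def2-TZVP//B3LYP-D3(BJ)/def2-SVP in the gas phase of the methylthio member lies 4.4 kcal/mol below that of the methyl member.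

Now we turn to the two transition states. Charges are IAO charges and bond orders are Wiberg bond orders in the IAO basis, at B3LYP-D3(BJ)/def2-SVP. The varied group sits on C6. The bond to ask about is C6-C4, with C1-C8 beside it. At the transition state of the methyl member, C1-C8 is further along than C6-C4, and C1-C8 is further along than C6-C4 at the transition state of the methylthio member.

How evenly do the two forming bonds move? The synchronicity at the transition state of the methyl member, 0.61, is larger than that at the transition state of the methylthio member, 0.48. At the atom that bears the group, the charge on C6 at the transition state of the methyl member, -0.08 e, is more positive than that at the transition state of the methylthio member, -0.24 e. The two members are about the same in the mean share of their change in bond order that the two forming bonds have made, the charge on C1, the charge on C8 and the charge on C4, all at the transition state. Where on the path do these structures stand? The transition state is early in both members.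

Where does the step end? The reaction energy in electronic energy between the separate, relaxed molecules of the two sides at ωB97M-V/def2-TZVP//B3LYP-D3(BJ)/def2-SVP in the gas phase for the methyl member, -44.9 kcal/mol, and that for the methylthio member, -45.5 kcal/mol, are about the same. We finish with the barriers once more: the barrier in electronic energy above the separated molecules at B3LYP-D3(BJ)/def2-SVP in the gas phase for the methyl member, 7.6 kcal/mol, is higher than that for the methylthio member, 1.5 kcal/mol.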